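`COC(=O)[CH:9]=[N+:7]=[N-:3].O=[N+]([O-])[C:8]1=[CH:2]CCC1`

Two bonds have to be made in this step, C9-C8 and N3-C2, and the reaction as drawn is `COC(=O)[CH:9]=[N+:7]=[N-:3].O=[N+]([O-])[C:8]1=[CH:2]CCC1>>COC(=O)[C@H:9]1[N:7]=[N:3][C@@H:2]2CCC[C@:8]12[N+](=O)[O-]`. Nothing has to be broken outright in the drawing: C9-N7 drops to a single bond, and C8-C2 drops to a single bond, each keeping its two atoms joined.

On the left stands the diazo compound `COC(=O)[CH:9]=[N+:7]=[N-:3]`. C9 carries one hydrogen and the ester group, N7 is the central nitrogen with a formal positive charge, and N3 is the terminal nitrogen with a formal negative charge. Its partner is `O=[N+]([O-])[C:8]1=[CH:2]CCC1`, a ring of five carbons with a double bond between C8 and C2. C8 carries the nitro group, and C2 carries one hydrogen. In the product `COC(=O)[C@H:9]1[N:7]=[N:3][C@@H:2]2CCC[C@:8]12[N+](=O)[O-]`, the atoms C9, N7, N3, C2 and C8 make up a new five-membered ring, which shares the bond C8-C2 with the old carbon ring. C9 keeps the ester group, and C8 keeps the nitro group.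

As drawn, from left to right, this step is a 1,3-dipolar cycloaddition of a diazo compound to an alkene.

Three matters are open: the place of the transition state on the path, its height, and the energy of the step as a whole. What follows is electronic energy at B3LYP-D3(BJ)/def2-SVP in the gas phase, with each barrier counted from the complex of the two partners, wherever nothing else is named, and by bond order is meant the Wiberg bond order in the IAO basis.

The atoms to watch are C9 and C8 on one side of the new ring, N3 and C2 on the other. What do C9-C8 and N3-C2 look like at a point on the way up? 25% of the way along the stretch of the path in which the bonds change, the electronic energy at B3LYP-D3(BJ)/def2-SVP in the gas phase lies 17.3 kcal/mol above the complex of the two partners; C9-C8 measures 2.48 Å (bond order 0.14), N3-C2 measures 2.29 Å (0.18).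

Where does the transition state lie? 45% of the stretch of the path in which the bonds change lies before the transition state. Is that place early or late? Early or late is judged here by the bond orders: on average the two forming bonds have come 37% of their way at the transition state (early under 40%, late over 60%), which makes it early; the place on the way, in per cent of the stretch, is a second measure. In the transition state the reacting atoms form a ring of five atoms, and the arrangement is s-trans: the carbonyl group on C9, which takes no part, has its oxygen on the side of its bond to C9 away from the double bond C9-N7. The path runs in one stage.

How high is the barrier? The calculation gives a barrier of 21.2 kcal/mol above the complex of the two partners, in electronic energy at B3LYP-D3(BJ)/def2-SVP in the gas phase. Beside it stands a barrier of 22.8 kcal/mol above the complex of the two partners, in electronic energy at ωB97M-V/def2-TZVP//B3LYP-D3(BJ)/def2-SVP in the gas phase.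

What do C9-C8 and N3-C2 look like on the product side of the transition state? 98% of the way along the stretch of the path in which the bonds change, the electronic energy at B3LYP-D3(BJ)/def2-SVP in the gas phase lies 10.3 kcal/mol below the complex of the two partners; C9-C8 measures 1.68 Å (bond order 0.88), N3-C2 measures 1.56 Å (0.93). The path goes on beyond the point at 98% of that stretch: the energy there is still 6.5 kcal/mol above the minimum at the product end of the path. For the whole step, the calculation finds a reaction energy of -16.8 kcal/mol between the minima at the two ends of the path, in electronic energy at B3LYP-D3(BJ)/def2-SVP in the gas phase. B3LYP-D3(BJ)/def2-SVP puts this step's reaction energy too high: on the same geometries ωB97M-V/def2-TZVP gives -26.1 kcal/mol.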